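The forecaster could see the two drawn structures, the list of bonds that change, and the level and medium of the calculation. It could see no energy, no distance and no geometry of the saddle point.

The reactant is `[H]/N=[C:4](\C)[O:2]/[C:1](C)=[CH:8]/N` and the product is `[H]/N=[C:4](\C)[CH:8](N)[C:1](C)=[O:2]`. In the reactant C4 carries an imine nitrogen, a methyl group and O2. O2 is bonded to C1, and C1 is double-bonded to C8, which bears the amino group. In the product C4 sits on C8, and C1 and O2 make up a ketone. Between the two pictures C4-O2 breaks and C4-C8 forms. C1-O2 rises to a double bond. C1-C8 drops to a single bond. The four reacting atoms C4, O2, C1 and C8 make a ring of four at the transition state.

The forecaster reasoned, mistakenly, that the amino group should make C8 a strong nucleophile, when in fact an enamine's amino group makes the far carbon, here C1, nucleophilic. It thought that C4 would act as the electrophile, and that its imine nitrogen could take up electron density during the attack. The forecaster argued that this polar character should bring the barrier down. It also held that a four-centre arrangement and the breaking of a full single bond to oxygen should keep the barrier from being small. The forecaster judged that the product should lie below the reactant, with a new ketone and a new carbon-carbon bond paid for by a carbon-oxygen single bond and a carbon-carbon pi bond. The forecaster pictured C4 as partly bonded to both O2 and C8, and it expected both contacts to be partial bonds in a geometry between the two sides.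

Now the geometry. The calculation gives C4-C8 at 2.09 Å and C4-O2 at 1.80 Å at the transition state. For the electron count, by bond order is meant the Wiberg bond order in the IAO basis, by charge the IAO charge, at B3LYP-D3(BJ)/def2-SVP on the data set's geometries. The calculation gives a C4-C8 bond order of 0.37 at the transition state and a C4-O2 bond order of 0.48. The two bonds of the old enol part show a C1-O2 bond order of 1.41 and a C1-C8 bond order of 1.27. On how far each has come: C4-C8 has made 39% of its change in bond order, and C4-O2 has made 54% of its change in bond order. On the pair as a whole, the two forming and breaking bonds have made 46% of their change in bond order on average. The calculation also gives a synchronicity of 0.84 at the transition state. The charges come out as 0.30 e on C4 at the transition state, -0.38 e on O2 and -0.17 e on C8.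

Next the energies. A word on conventions: what follows is electronic energy at B3LYP-D3/TZVP in the gas phase wherever nothing else is named, with each barrier counted from the reactant as the data set optimised it on its own. The energies are the RGD1 data set's own, at B3LYP-D3/TZVP; the set assigned the saddle point to this reaction with a trained classifier and reports no path followed from it at a DFT level; bond orders and charges are ours, at B3LYP-D3(BJ)/def2-SVP on the data set's geometries. The calculation gives a barrier of 59.1 kcal/mol in electronic energy at B3LYP-D3/TZVP in the gas phase (above the reactant as the data set optimised it on its own). Between the two sides it gives a reaction energy of -9.4 kcal/mol in electronic energy at B3LYP-D3/TZVP in the gas phase (between the molecules of the two sides, each as the data set optimised it on its own). For the way back it gives a 68.5 kcal/mol reverse barrier in electronic energy at B3LYP-D3/TZVP in the gas phase (above the product as the data set optimised it on its own).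

The verdicts, item by item. On the new carbon-carbon contact: the blind forecast of 2.05 Å for C4-C8 at the transition state came out 0.04 Å too short, which counts as a hit. On the carbon-oxygen contact: the forecast of 1.90 Å for C4-O2 came out 0.10 Å too long, which counts as a hit. On the position of the saddle point: the blind forecast that the transition state would be central holds: this is a central transition state. On the height: the blind forecast of 38.0 kcal/mol for the barrier in electronic energy at B3LYP-D3/TZVP in the gas phase (above the reactant as the data set optimised it on its own) came out 21.1 kcal/mol too low.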